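How far does the barrier of this step depend on the kind of calculation behind it, and what do I allow for on a next step of its class?

Start with what the drawing shows: `O=[N+]([O-])[C:6]#[C:4][CH2:5][O:8][CH:7]=[CH2:2]>>O=[N+]([O-])[C:6]([CH2:2][CH:7]=[O:8])=[C:4]=[CH2:5]`. A nitro group sits directly on C6, one carbon of the triple bond C4-C6. The other carbon of that triple bond, C4, carries the methylene carbon C5, and C5 is joined to the ether oxygen O8. The second bond of O8 goes to a vinyl group: C7, which bears one hydrogen, is doubly bonded to the terminal methylene carbon C2.

As drawn, from left to right, this step is a propargyl Claisen-type [3,3]-sigmatropic rearrangement to an allene.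

Read the reacting atoms as one chain of six: C2, C7, O8, C5, C4, C6. The reactant and the product as drawn are both open chains, with no ring in either. The two ends of the chain, C2 and C6, have no bond between them in the reactant, and C2-C6 forms in this step. In the middle of the chain, O8-C5 breaks. One bond forms and one breaks, and four others change order. C7-O8 rises to a double bond, and C2-C7 drops to a single bond. C5-C4 rises to a double bond, and C4-C6 drops from a triple to a double bond. At the saddle point the reacting atoms form a ring of six atoms.

The product has an aldehyde group, C7 and O8, attached through the methylene carbon C2 to C6. C6 still bears the nitro group and is now the substituted end of an allene, C6, C4 and C5, with C5 as its terminal methylene.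

Both barriers are electronic energies in the gas phase, counted from the reactant at its lowest located minimum, on geometries from B3LYP-D3(BJ)/def2-SVP.

+0.9 kcal/mol: by so much this step's barrier moves from B3LYP-D3(BJ)/def2-SVP, 20.7 kcal/mol, to B3LYP-D3(BJ)/def2-TZVP, 21.6 kcal/mol.

Eight of ten of the 112 steps of its class computed alike show a move between -1.8 kcal/mol and +0.3 kcal/mol, with a median of -1.1 kcal/mol: this step lies over the upper end of that span.

The barrier at B3LYP-D3(BJ)/def2-SVP with the class's median added came within 1.4 kcal/mol of the barrier at B3LYP-D3(BJ)/def2-TZVP in eight of ten or more of these steps: allow for as much on a next step of the class.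

For this step the sum is 19.6 kcal/mol and the barrier at B3LYP-D3(BJ)/def2-TZVP 21.6 kcal/mol: 2.0 kcal/mol apart, outside the allowance.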